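`C[S@:4]([CH2:1][CH3:8])=[N:3]C(=O)OC1CC1`

Look at the sulfur atom S4 in the drawing, and at the groups on it and next to it: `C[S@:4]([CH2:1][CH3:8])=[N:3]C(=O)OC1CC1>>[CH2:8]=[CH2:1].C[S:4][NH:3]C(=O)OC1CC1`.

As drawn, from left to right, this step is a syn elimination of a sulfilimine over five centres, the nitrogen taking the beta hydrogen, giving an alkene and a sulfenamide.

What sits on S4 on the left? There is a methyl group, there is N3, and there is an ethyl group bound through its methylene carbon C1. C8 is the methyl carbon of that ethyl group, and H8 is one of its three hydrogens. What does N3 carry? It bears a carbamate group, whose ester oxygen holds a cyclopropyl ring, and on the left side N3 has no hydrogen. S4 is a stereocentre on the left, with its configuration marked in the drawing.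

What stands on the right? There are two molecules: ethene, `[CH2:8]=[CH2:1]`, built from C8 and C1, and the sulfenamide `C[S:4][NH:3]C(=O)OC1CC1`, which holds S4 and N3. Which bond is new? H8-N3 forms, and this is the N-H bond of the sulfenamide. Which bonds are gone? H8-C8 breaks, and C1-S4 breaks. C8-C1 rises to a double bond. The sulfur-nitrogen bond is drawn double on the left and single on the right, and S4 carries no stereo mark on the right.

Throughout this class one molecule becomes two; for both reaction energies the reactant side's energy is taken off the product side's: a difference between the separate, relaxed molecules of the two sides; the level is B3LYP-D3(BJ)/def2-SVP in the gas phase, for geometries and harmonic frequencies too. This step has an electronic reaction energy of -6.0 kcal/mol; with zero-point energy it stands at -8.3 kcal/mol: a correction of -2.3 kcal/mol. Every vibration keeps some energy even at absolute zero, its zero-point energy, and the correction is the change of that energy; one molecule ends as two, so some vibrations have turned into free motion, and the product side holds less zero-point energy. Class aside, over 8,900 computed steps in which one molecule becomes two, none larger than 27 non-hydrogen atoms, -3.7 kcal/mol is the median correction, and from -5.0 kcal/mol to -2.4 kcal/mol lie four in five; so the rule by the count of molecules reads, for a step of no known class: its electronic reaction energy less 3.7 kcal/mol, with 1.3 kcal/mol as the margin. Taken by itself, this class has 95 counted steps with a median correction of -2.6 kcal/mol, and -3.0 kcal/mol to -2.3 kcal/mol holds four in five; this step lies at the upper end of that range. Knowing the class sharpens the estimate: take 2.6 kcal/mol off the electronic reaction energy of a further step to reach the one with zero-point energy, margin 0.4 kcal/mol (how far that range reaches from its median: at least four in five of the counted steps stay within that margin); it is the correction's spread that the margin measures: how accurate the reaction energy is at this level is another matter. Here the rule by the count of molecules yields -9.7 kcal/mol and the calculation -8.3 kcal/mol: a gap of 1.4 kcal/mol, outside that rule's margin of 1.3 kcal/mol. Worked with the class's median, -6.0 kcal/mol less 2.6 kcal/mol comes to -8.6 kcal/mol, which lies 0.3 kcal/mol from the computed -8.3 kcal/mol, inside the class's margin of 0.4 kcal/mol; of the two the class's rule lands nearer.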